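Start with what the drawing shows. The reactant `C[C:4]1(O)C[O:3][CH2:5]1` is a four-membered cyclic ether. C4 is a ring carbon that carries a methyl group and a hydroxyl group. Its ring neighbour C5 is a methylene carbon bonded to the ring oxygen O3, and H5 is one of the hydrogens on C5. On the other side of C4 sits the second ring methylene, which also leads to O3. In the product `[CH-:5]=[O+:3]C[C@@H:4](C)O` the ring is open. C4-C5 breaks, C5-H5 breaks, and C4-H5 forms. C4 ends as a saturated carbinol carbon with four different partners. C5 is left with one hydrogen and with O3 as its only heavy neighbour, drawn with a negative formal charge next to a positive oxygen. With labels the whole change is `C[C:4]1(O)C[O:3][CH2:5]1>>C[C@@H:4](O)C[O+:3]=[CH-:5]`.

What would one expect from these structures alone? The forecaster reasoned that the ring bond to the tertiary carbon should be the weakest link, so that its stretching would be the natural opening motion. It pictured H5 staying on its carbon during that stretch, and it expected the hydrogen to swing across only afterward. The path would then show two recognisable phases through a single saddle point. The forecaster judged the charge-separated product to be costly, so the saddle point should look like the product. The forecaster thought that opening a small ring would ease the cost somewhat, but it still expected a very expensive step.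

Now to the computed path, walked from the ring toward the open chain. Two conventions come ahead of the numbers: the level is B3LYP-D3(BJ)/def2-SVP in the gas phase and the energies are given in electronic energy, unless something else is named; a barrier is counted from the minimum at the reactant end of the path. As for the bookkeeping of bonds, the charges are IAO charges and the bond orders are of Wiberg's kind, in the IAO basis.

The place to begin looking is the ring bond and the position of H5 relative to its two carbons. In the calculation, at 1% of the stretch of the path in which the bonds change the electronic energy at B3LYP-D3(BJ)/def2-SVP in the gas phase is 33.9 kcal/mol above the minimum at the reactant end of the path, with C4-H5 at 2.43 Å (bond order 0.00), C5-H5 at 1.11 Å (0.95), C4-C5 at 2.02 Å (0.81).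

Next, where does the top of the hill lie? The optimised saddle point gives a barrier of 78.7 kcal/mol in electronic energy above the minimum at the reactant end of the path at B3LYP-D3(BJ)/def2-SVP in the gas phase. A single-point energy on the same geometry gives a barrier of 82.0 kcal/mol in electronic energy above the minimum at the reactant end of the path at ωB97M-V/def2-TZVP//B3LYP-D3(BJ)/def2-SVP in the gas phase. For the height, the blind forecast of 70.0 kcal/mol for the barrier in electronic energy above the minimum at the reactant end of the path at B3LYP-D3(BJ)/def2-SVP in the gas phase came out 8.7 kcal/mol too low. In terms of location, the transition state lies at 48% of the stretch of the path in which the bonds change. The blind forecast that the transition state would be late does not hold: judged by how far the bond changes have come, the transition state is central.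

Do the three bonds change one after the other? The ring bond has its own marker on the path: C4-C5 reaches half of its change at 44% of the stretch of the path in which the bonds change. For the bond that H5 leaves, C5-H5 reaches half of its change at 50% of that stretch. On the question of sequence, the blind forecast that C4-C5 would change before C5-H5 along the path has the numbers leaning in its favour: they put C4-C5 ahead, though not by enough on every measure for a firm call. Regarding the overall shape of the path, the forecast that the path would run in two stages does not hold: the path runs in one stage.

Past the saddle point, the thing to watch is which carbon now owns H5 and what remains between the two carbons that used to share a ring bond. On the product side, at 76% of the stretch of the path in which the bonds change the electronic energy at B3LYP-D3(BJ)/def2-SVP in the gas phase is 72.8 kcal/mol above the minimum at the reactant end of the path, with C4-H5 at 1.13 Å (bond order 0.78), C5-H5 at 1.66 Å (0.14), C4-C5 at 2.40 Å (0.13).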